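What the forecaster could see was a drawing: the two structures, the list of bonds that change, the level and the medium. What it could not see was any number of the calculation. The drawing is this: `[H]/[O+]=C(/C)[N:1]1[CH-:3][C@:5]1(C)CN>>C/C(O)=[N:1]\[CH:3]=[C:5](/C)CN`. Read it atom by atom. N1, C3 and C5 form a three-membered ring. C3 carries a hydrogen and a formal negative charge. C5 carries a methyl group and an aminomethyl group. N1 carries the third substituent, a carbon with a methyl group and a protonated oxygen, and that oxygen holds a formal positive charge. On the right the ring is gone: C5-N1 breaks, and C5-C3 rises to a double bond. N1 then stands in an open chain, doubly bonded to the carbon that bears the hydroxyl group.

What would one have to know to say more? The forecaster reasoned that the electrons of C5-N1 would stay on nitrogen and flow on to the protonated group. It reasoned that the lone pair on C3 would push into the new double bond. The forecaster judged that the group on N1 would make nitrogen an excellent leaving group. It thought that C5 with its two substituents would stabilize positive character at the breaking end. The forecaster argued that the ring would give way as soon as C5-N1 stretched. The forecaster concluded that these features together should press the barrier down. From a high-energy reactant in a strongly downhill step, the saddle point should come early. The forecaster pictured C5-N1 stretched from its ring value at the top of the climb, with the double-bond character between C3 and C5 still to come. Three things would then need testing: the barrier, the length of C5-N1 at the saddle point, and where on the path the saddle point would lie.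

Start with the bond that has to go. How long is it in the ring, and how long at the top of the climb? The optimised structures have C5-N1 measuring 1.46 Å at the reactant end of the path and C5-N1 measuring 1.73 Å at the transition state. The forecast of 1.88 Å for C5-N1 was 0.15 Å too long, which counts as a hit.

How high is the climb? A barrier needs stated terms, and here unless something else is named, an energy here is an electronic energy at ωB97M-V/def2-TZVP on geometries from B3LYP-D3(BJ)/def2-SVP in the gas phase, and a barrier is counted from the minimum at the reactant end of the path. Does the height depend on the method chosen? Keeping the structures of the saddle point and of the minima on both sides as B3LYP-D3(BJ)/def2-SVP gave them, the barrier in electronic energy above the minimum at the reactant end of the path in the gas phase is 8.2 kcal/mol at B3LYP-D3(BJ)/def2-SVP, 10.9 kcal/mol at M06-2X/def2-TZVP and 8.9 kcal/mol at ωB97M-V/def2-TZVP. The blind forecast of 6.0 kcal/mol for the barrier in electronic energy above the minimum at the reactant end of the path at ωB97M-V/def2-TZVP//B3LYP-D3(BJ)/def2-SVP in the gas phase was 2.9 kcal/mol too low.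

How much energy lies between the two ends? The calculation arrives at a reaction energy in electronic energy between the minima at the two ends of the path at ωB97M-V/def2-TZVP//B3LYP-D3(BJ)/def2-SVP in the gas phase that comes to -70.0 kcal/mol.

Bond orders and charges need a definition before they can be trusted, and the charges are IAO charges and the bond orders are of Wiberg's kind, in the IAO basis, at B3LYP-D3(BJ)/def2-SVP. What do the two atoms of the breaking bond carry? One of them has a charge of 0.12 e on C5 at the reactant end of the path, then a charge of 0.19 e on C5 at the transition state. The other has a charge of -0.05 e on N1 at the reactant end of the path, then a charge of -0.19 e on N1 at the transition state.

And what of the two ring bonds that change? They come out with a bond order of 0.55 for C5-N1 and a bond order of 1.21 for C5-C3. Does a bond order alone say how far the bond has gone? A share of its whole change answers that. C5-N1 has made 38% of its change in bond order. And is the change spread over separate stages? Along the path the bonds change in one stage. Where, then, does the saddle point sit on the path? The blind forecast that the transition state would be early holds: the saddle point is early.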